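`C[C:4](C)=[CH:1][N:3](N)[CH:7]=O`

C4-C7 to be made, N3-C7 to be broken: that is your task in `C[C:4](C)=[CH:1][N:3](N)[CH:7]=O>>C[C:4](C)([CH:7]=O)/[CH:1]=[N:3]\N`. A carbon-carbon bond forms, a carbon-nitrogen bond breaks, a carbon-nitrogen single bond becomes a double bond and a carbon-carbon double bond becomes a single bond: this step and the other members of its class, steps that start from one molecule, taken from two public data sets and computed anew, share this pattern of bonds. The class takes in which changing bonds share an atom and leaves out all else in a structure; in size the members go up to 10 non-hydrogen atoms. What is the reactant? It is a formamide: C7 bears one hydrogen and a doubly bonded oxygen, and its nitrogen, N3, carries an amino group as well as C1. C1 bears one hydrogen and is double bonded to C4, and C4 carries two methyl groups. What sits at the reacting atoms? At N3 you have three single bonds, to C7, to C1 and to the amino nitrogen; at C4 you have no hydrogen at all. And the two remaining bonds? N3-C1 rises to a double bond and C4-C1 drops to a single bond. What do the reacting atoms form at the saddle point? C1, N3, C4 and C7 form a ring of four atoms there. What is new in the product? C4 now bears four carbons: its two methyl groups, C1 and the formyl carbon C7. You are looking at an aldehyde and a hydrazone in one molecule, with N3 bonded to C1 and the amino nitrogen alone. Both barriers count from the minimum at the reactant end of the path, at B3LYP-D3(BJ)/def2-SVP in the gas phase, with geometries and harmonic frequencies of that level; in this class one molecule passes through the saddle point. To the electronic barrier is added the change in zero-point energy, the energy that a molecule's vibrations keep even at absolute zero. -2.3 kcal/mol: that is the correction of this step, whose barrier is 69.2 kcal/mol in electronic energy and 66.9 kcal/mol with zero-point energy. 194 steps of the class are counted: their median correction is -2.3 kcal/mol, and four of five run from -3.1 kcal/mol to -1.6 kcal/mol; this step's correction lies inside that range. On a further step of the class take 2.3 kcal/mol off the electronic barrier and keep a margin of 0.8 kcal/mol: that held in at least four of five counted steps. Here: 66.9 kcal/mol with the median correction, 66.9 kcal/mol by the calculation: 0.0 kcal/mol apart, inside the margin.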